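`C/[C:5](N)=[C:6](O)\[C:7](N)=[CH:9]/C`

Bonds to track, by label: C5-C9, C5-C6, C6-C7 and C7-C9, in `C/[C:5](N)=[C:6](O)\[C:7](N)=[CH:9]/C>>C[C:5]1(N)[C:6](O)=[C:7](N)[CH:9]1C`. This step is classed by the bonds that change in it: a carbon-carbon bond forms, a carbon-carbon single bond becomes a double bond and two carbon-carbon double bonds become single bonds; the other members are steps that start from one molecule, taken from a public data set and computed anew, that share this pattern. The class takes in which changing bonds share an atom and leaves out all else in a structure; in size the members go up to 10 non-hydrogen atoms.

The reactant is an open-chain diene, a single neutral molecule, and the product is an isomer of it, also with no formal charge. The diene's two double bonds are C5-C6 and C7-C9, and the single bond C6-C7 joins them. Reading along the four-carbon diene unit: C5 carries an amino group and a methyl group, C6 a hydroxyl group, C7 another amino group, and C9 a hydrogen and a methyl group. C5 and C9 are the two ends of that unit, and these are the atoms that get linked. C5-C9 forms as a new single bond. C5-C6 drops to a single bond and C7-C9 drops to a single bond. C6-C7 rises to a double bond. The product is a ring of four carbons. Its one double bond joins the carbon with the hydroxyl group to the carbon with the amino group, and C5 and C9 are now ring carbons with four single bonds each, C5 holding its amino and methyl groups and C9 its hydrogen and methyl group.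

Electronic energies in the gas phase, barriers from the minimum at the reactant end of the path; both levels on geometries from B3LYP-D3(BJ)/def2-SVP. 39.7 kcal/mol at B3LYP/def2-SVP, 39.3 kcal/mol at B3LYP-D3(BJ)/def2-SVP: this step's barrier moves by -0.4 kcal/mol between the two. Among the 388 steps of its class computed alike the median move is -0.5 kcal/mol; between -1.2 kcal/mol and +0.1 kcal/mol lie eight of ten: this step lies inside that span. The class's median move is small, -0.5 kcal/mol, so it is the allowance that counts; for a next step of this class computed alike, add the class's median to its barrier at B3LYP/def2-SVP and allow 0.7 kcal/mol either way for the barrier at B3LYP-D3(BJ)/def2-SVP: in the class itself that held for eight of ten or more of the steps. With nothing added this step's barriers at B3LYP/def2-SVP and at B3LYP-D3(BJ)/def2-SVP lie 0.4 kcal/mol apart; the sum with the median, 39.2 kcal/mol, is 0.1 kcal/mol off, within the allowance. This step is itself among the 388 steps counted.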